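In `N[N:3](C[C:8](O)=[O:6])[CH:5]=O>>N[N:3]1C[C@@:8]1(O)[O:6][CH:5]=O`, the bonds to be made are N3-C8 and C5-O6, and the bond to be broken is N3-C5. Its class: steps of two public data sets, computed anew, in which bonds between the same elements form, break and change their order in the same pattern. The reactant `N[N:3](C[C:8](O)=[O:6])[CH:5]=O` is an open chain built on a hydrazine unit, and it is a neutral molecule, as is the product, its isomer. N3 carries three substituents: an amino group, the formyl carbon C5, and a methylene group that leads on to C8, the carbon of a carboxylic acid group. C5 bears one hydrogen and a doubly bonded oxygen besides its bond to N3. C8 bears a hydroxyl group and the doubly bonded oxygen O6, and its remaining bond goes to the methylene carbon. N3 and C8 therefore stand two bonds apart in the chain, with the methylene carbon between them. The formyl group passes from N3 to O6 in this step: N3-C5 breaks, and C5-O6 forms. N3-C8 forms in the same step, and C8-O6 drops to a single bond. At the saddle point the reacting atoms N3, C8, O6 and C5 form a ring of four atoms. The amino group, the hydroxyl group, the methylene group and the hydrogen on C5 keep their bonds throughout. The product `N[N:3]1C[C@@:8]1(O)[O:6][CH:5]=O` holds a new three-membered ring of N3, the methylene carbon and C8. C8 is now a stereocentre bearing the hydroxyl group and O6, and O6 links it to the formyl group as a formate ester. Electronic energies in the gas phase, barriers from the minimum at the reactant end of the path; both levels on geometries from B3LYP-D3(BJ)/def2-SVP. Between B3LYP/def2-SVP and B3LYP-D3(BJ)/def2-SVP this step's barrier moves by -0.2 kcal/mol: from 75.2 kcal/mol to 75.0 kcal/mol. Over 96 steps of the class, computed alike, that change has a median of -0.3 kcal/mol; its middle eight tenths run from -1.0 kcal/mol to +0.2 kcal/mol: this step lies inside that span. A small median move, -0.3 kcal/mol: what counts on a next step of this class computed alike is the allowance, 0.7 kcal/mol around the barrier at B3LYP/def2-SVP with the median added: it held in eight of ten or more of these steps. For this step the sum is 74.9 kcal/mol and the barrier at B3LYP-D3(BJ)/def2-SVP 75.0 kcal/mol: 0.1 kcal/mol apart, within the allowance; taken as it is, the barrier at B3LYP/def2-SVP misses that at B3LYP-D3(BJ)/def2-SVP by 0.2 kcal/mol; this step is itself among the 96 steps counted.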